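`C[C:1](C)=[S+:7][O-:3].CCC[C:2]#[C:9]C`

You begin with the bonds to be made, C1-C2 and O3-C9, in this reaction: `C[C:1](C)=[S+:7][O-:3].CCC[C:2]#[C:9]C>>CCC[C:2]1=[C:9](C)[O:3][S:7][C:1]1(C)C`. The step drawn here, read from left to right, is a 1,3-dipolar cycloaddition of a sulfine (a thiocarbonyl oxide) to an alkyne. What does each partner bring? The sulfine is `C[C:1](C)=[S+:7][O-:3]`: C1 carries two methyl groups and a double bond to S7, S7 bears the positive formal charge, and O3, bonded to S7, bears the negative one. The alkyne is `C[C:9]#[C:2]CCC`: C2 carries a propyl group, C9 carries a methyl group, and a triple bond joins the two. Which ends meet? The dimethyl carbon C1 takes the propyl-bearing C2, and O3 takes the methyl-bearing C9. And the bonds already there? C1-S7 drops to a single bond, and C2-C9 drops from a triple to a double bond. What is new in `CCC[C:2]1=[C:9](C)[O:3][S:7][C:1]1(C)C`? You now have a five-membered ring of C1, C2, C9, O3 and S7 with no formal charges, and S7 bears single bonds to C1 and O3. On geometries from B3LYP-D3(BJ)/def2-SVP throughout: electronic energies in the gas phase, with barriers from the complex of the two partners. This step's barrier reads 24.4 kcal/mol at B3LYP-D3(BJ)/def2-SVP and 30.8 kcal/mol at ωB97M-V/def2-TZVP, a move by +6.4 kcal/mol. The 50 steps of its class computed alike show +6.8 kcal/mol in the median for that change, eight of ten between +5.6 kcal/mol and +7.6 kcal/mol: this step lies inside that span. What to allow for on a next step of this class computed alike: 1.2 kcal/mol around the barrier at B3LYP-D3(BJ)/def2-SVP with the class's median added, as in eight of ten or more of these steps. Taken as it is, this step's barrier at B3LYP-D3(BJ)/def2-SVP misses the one at ωB97M-V/def2-TZVP by 6.4 kcal/mol; with the median added it reads 31.2 kcal/mol and misses by 0.4 kcal/mol: within the allowance. This step is itself among the 50 steps counted.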